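As drawn, the heterodiene `FC(F)(F)[C:9]([CH:7]=[CH2:3])=[O:6]` carries a trifluoromethyl group on the carbonyl carbon C9, which is doubly bonded to O6 and singly bonded to C7. C7 in turn is doubly bonded to the unsubstituted methylene end C3. Its partner, `CCO[CH:2]=[CH2:4]`, bears an ethoxy group on C2, while C4 is a plain methylene end. The product `CCO[C@H:2]1[CH2:3][CH:7]=[C:9](C(F)(F)F)[O:6][CH2:4]1` is a six-membered ring holding one oxygen atom. To reach it, C3-C2 forms and O6-C4 forms. Within the heterodiene, C3-C7 drops to a single bond, C7-C9 rises to a double bond and C9-O6 drops to a single bond. In the vinyl ether, C2-C4 drops to a single bond. At the transition state the reacting atoms form a ring of six atoms, and the case treated is the exo one.

A forecaster who saw only these structures reasoned from the substituents. The forecaster argued that the trifluoromethyl group lowers the empty orbital of the heterodiene, and that the ethoxy group raises the filled orbital of the vinyl ether. It reasoned that the two partners are therefore matched, so the barrier was expected to be small for a cycloaddition. The forecaster pictured C3 as the most electrophilic site of the heterodiene, and it reasoned, mistakenly, that attack there would place cationic character on the ethoxy-bearing C2 (in this reaction C2 itself bonds to C3, which would leave that character on C4). C3-C2 was therefore expected to change before O6-C4. The forecaster thought that a charge-separated intermediate would find no stabilisation without a medium, so the path was expected to pass in one stage. From the matched pairing it also inferred that the transition state should lie early.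

Two conventions are needed for the path: what follows is electronic energy at B3LYP-D3(BJ)/def2-SVP in the gas phase wherever nothing else is named, with each barrier counted from the complex of the two partners, and bond orders are Wiberg bond orders in the IAO basis. The place to look at the reactant end is the pair of gaps between the two partners: 2% into the stretch of the path in which the bonds change, the electronic energy at B3LYP-D3(BJ)/def2-SVP in the gas phase stands at 10.5 kcal/mol above the complex of the two partners; C3-C2 is 2.60 Å long (bond order 0.06), O6-C4 is 2.48 Å long (0.05). Where along this stretch is the top? In the computed path, the transition state comes at 52% of the stretch of the path in which the bonds change. On its position, the blind forecast that the transition state would be early does not hold: judged by how far the bond changes have come, the transition state is central. The climb to it comes out as a barrier in electronic energy above the complex of the two partners at B3LYP-D3(BJ)/def2-SVP in the gas phase that comes to 26.4 kcal/mol. A single-point energy on the same geometries yields a barrier in electronic energy above the complex of the two partners at ωB97M-V/def2-TZVP//B3LYP-D3(BJ)/def2-SVP in the gas phase that comes to 31.3 kcal/mol. The blind forecast of 14.0 kcal/mol for the barrier in electronic energy above the complex of the two partners at B3LYP-D3(BJ)/def2-SVP in the gas phase lies 12.4 kcal/mol under the calculated value.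

What remains to ask about the two new bonds is how their changes are placed along the stretch. The calculation finds that C3-C2 is half changed at 54% of the stretch of the path in which the bonds change, and O6-C4 is half changed at 58% of that stretch. As for the sequence, the blind forecast that C3-C2 would change before O6-C4 along the path stays open: the calculation does not settle it. Regarding the form of the path as a whole, the forecast that the path would run in one stage holds: along the path the bonds change in one stage. The same two distances are worth a look once more at the product end, where the ring is being closed: 98% into the stretch of the path in which the bonds change, the electronic energy at B3LYP-D3(BJ)/def2-SVP in the gas phase stands at 5.1 kcal/mol below the complex of the two partners; C3-C2 is 1.63 Å long (bond order 0.93), O6-C4 is 1.58 Å long (0.86).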